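The groups on and next to the reacting atoms can be read straight from the drawing: `C/[N+:1]([CH2-:7])=[CH:8]\[C:5](C)=O.C1COC([C:2]#[CH:3])O1>>C[N:1]1[CH2:7][C:2](C2OCCO2)=[CH:3][C@H:8]1[C:5](C)=O`. In `[CH2-:7]/[N+:1](C)=[CH:8]/[C:5](C)=O`, the nitrogen N1 carries a methyl group and a formal positive charge, and it is bonded to two further carbons. One is C7, a methylene end that carries the formal negative charge. The other is C8, joined to N1 by a double bond as drawn; C8 holds one hydrogen and an acetyl group, whose carbonyl carbon is C5. In `[CH:3]#[C:2]C1OCCO1`, C2 and C3 are the two carbons of the triple bond. C3 is the terminal carbon and holds a hydrogen. C2 bears a five-membered ring with two oxygens, attached through the ring carbon that stands between those oxygens. Each reactant thus brings one reacting carbon with a group on it: C8 with the acetyl group and C2 with the oxygen ring. C7 and C3 hold no such group.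

The step drawn here, read from left to right, is a 1,3-dipolar cycloaddition of an azomethine ylide to an alkyne. Two bonds form, C8-C3 and C7-C2, so a five-membered ring closes from N1, C7, C2, C3 and C8. In that ring as drawn, the acetyl group stays on C8, the oxygen ring stays on C2, the methyl group stays on N1, the N1-C8 double bond has become a single bond, and C2 and C3 are joined by a double bond. What remains open is the energy of this change and the place of its transition state on the path.

What follows is electronic energy at B3LYP-D3(BJ)/def2-SVP in the gas phase, with each barrier counted from the complex of the two partners, wherever nothing else is named. Where does the transition state lie? The transition state lies at 34% of the stretch of the path in which the bonds change. How high does it stand? The calculation gives a barrier of 7.7 kcal/mol above the complex of the two partners, in electronic energy at B3LYP-D3(BJ)/def2-SVP in the gas phase. Beside it stands a barrier of 7.9 kcal/mol above the complex of the two partners, in electronic energy at ωB97M-V/def2-TZVP//B3LYP-D3(BJ)/def2-SVP in the gas phase.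

Bond orders are Wiberg bond orders in the IAO basis and charges are IAO charges. How far have the forming bonds C7-C2 and C8-C3 come at the transition state? At the transition state the two forming bonds stand, on average, at 23% of their change in bond order; under 40% counts as early and over 60% as late, so it is early; the per cent of the stretch measures something else, the place on the way. The path runs in one stage.

The atoms to watch along the path are the pairs C8, C3 and C7, C2. Next, for these two pairs, the point at 51% of the stretch of the path in which the bonds change has an electronic energy at B3LYP-D3(BJ)/def2-SVP in the gas phase of 3.2 kcal/mol above the complex of the two partners, with 2.32 Å for C8-C3 (bond order 0.41), 2.04 Å for C7-C2 (0.55). Then, at C8-C3 and C7-C2, the point at 97% of that stretch has an energy of -40.8 kcal/mol, with 1.66 Å for C8-C3 (bond order 0.92), 1.54 Å for C7-C2 (0.96). The path goes on beyond the point at 97% of that stretch: the energy there is still 23.7 kcal/mol above the minimum at the product end of the path. The step as a whole comes out with a reaction energy of -64.5 kcal/mol between the minima at the two ends of the path, in electronic energy at B3LYP-D3(BJ)/def2-SVP in the gas phase.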